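The forecaster reasoned that the step amounts to a shift of the methylene carbon from the carbon that bears the cyano group to the nitrogen of that group. The drawn structures give the frame. The reactant `C[C@@:8]1([C:1]#[N:6])[CH2:3][NH:9]1` is a three-membered ring of C8, N9 and C3, and C8 carries both a methyl group and the cyano group C1-N6. In the product `C[C:8]1=[C:1]=[N:6][CH2:3][NH:9]1` the atoms C8, C1, N6, C3 and N9 make up a five-membered ring. To get there, C8-C3 breaks and C3-N6 forms.

The forecaster argued that the small ring of the reactant should loosen the carbon-carbon bond of the ring. It reasoned that the cyano group could take up electron density as that bond stretches. The forecaster judged that a small ring forced to hold a cumulated unit would make the product costly, so the step should run strongly uphill. From this the forecaster inferred that the saddle point would look like the product, with the old bond expected to be far stretched and the new bond expected to be well on its way to a single bond. The forecaster thought that moving a saturated carbon across a triple bond would require bending the cyano group. It reasoned that the migrating carbon would then sit roughly as far from its old partner as from its new one, so the barrier should lie above that of an ordinary opening of such a ring. The forecaster expected the breaking bond to be the more stretched of the two, while the forming bond should still exceed a normal single bond between carbon and nitrogen.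

In the calculation the reacting atoms C8, C1, N6 and C3 form a ring of four atoms at the saddle point. The new bond comes first: the optimised structure has a C3-N6 distance of 1.91 Å at the transition state, against a C3-N6 distance of 1.43 Å at the product end of the path. The blind forecast of 1.95 Å for C3-N6 at the transition state is 0.04 Å longer than the calculated value and counts as a hit. The old bond starts with a C8-C3 distance of 1.50 Å at the reactant end of the path and reaches a C8-C3 distance of 1.97 Å at the transition state. On this second length, the forecast of 2.20 Å for C8-C3 is 0.23 Å longer than the calculated value.

How the atoms share their electrons at this geometry needs a convention: bond orders are Wiberg bond orders in the IAO basis and charges are IAO charges, at B3LYP-D3(BJ)/def2-SVP. The saddle point shows a bond order of 0.47 for C3-N6 at the transition state and a bond order of 0.29 for C8-C3. In terms of progress, C3-N6 has made 42% of its change in bond order, and C8-C3 has made 71% of its change in bond order. Averaged, the two forming and breaking bonds have made 56% of their change in bond order on average. As for the place of the saddle point on the path, the blind forecast that the transition state would be late does not hold: the transition state is central.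

The height of the saddle point remains, and for the energies what follows is electronic energy at ωB97M-V/def2-TZVP on geometries from B3LYP-D3(BJ)/def2-SVP in the gas phase wherever nothing else is named, with each barrier counted from the minimum at the reactant end of the path. The computed path ends with a 41.7 kcal/mol reaction energy in electronic energy between the minima at the two ends of the path at ωB97M-V/def2-TZVP//B3LYP-D3(BJ)/def2-SVP in the gas phase. The climb from the reactant comes out as a 92.6 kcal/mol barrier in electronic energy above the minimum at the reactant end of the path at ωB97M-V/def2-TZVP//B3LYP-D3(BJ)/def2-SVP in the gas phase. The blind forecast of 53.0 kcal/mol for the barrier in electronic energy above the minimum at the reactant end of the path at ωB97M-V/def2-TZVP//B3LYP-D3(BJ)/def2-SVP in the gas phase lies 39.6 kcal/mol under the calculated value.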